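A: On seeing `O=[N+]([O-])[C:9]([CH2:7][CH2:8][CH:4]=[CH2:2])=[CH2:1]` and `O=[N+]([O-])[C:9](=[CH2:7])[CH2:1][CH2:2][CH:4]=[CH2:8]`, the forecaster thought of a sigmatropic shift that gives back the same molecule with its labels permuted.

B: Read the structures for me.

A: The nitro group sits on C9. C9 carries a double bond to C1 and a single bond to C7. The chain goes on from C7 to C8, then to C4, and ends in the double bond between C4 and C2. In the step C2-C1 forms and C8-C7 breaks. In the product the nitro group still stands on C9, which is now doubly bonded to C7; C4-C8 has also become a double bond, while C9-C1 and C2-C4 have dropped to single bonds.

B: What did the forecaster make of that sameness?

A: The forecaster reasoned that the cyclic transition state should have a mirror plane through C9 and C4. It reasoned that this symmetry would force the forming and the breaking bond to equal length. The forecaster concluded that the transition state would be central by construction.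

B: And the nitro group?

A: The forecaster argued that a group on the middle atom of one allyl-like fragment should pull the transition state toward the tighter side, and that it should bring the barrier down somewhat. The forecaster judged the boat shape to be the disfavoured one, so the barrier was expected to stay high all the same.

B: Now the calculation. Which shape does the saddle point have?

A: The reacting atoms form a ring of six atoms, a boat, and the path runs in one stage.

B: How long is the new bond there?

A: The optimised saddle point has C2-C1 at 2.12 Å at the transition state. On that distance, the forecast of 2.05 Å for C2-C1 was 0.07 Å too short, which counts as a hit.

B: And its partner?

A: The calculation starts with C8-C7 at 1.55 Å at the reactant end of the path and arrives at C8-C7 at 2.12 Å at the transition state. The forecast of 2.05 Å for C8-C7 was 0.07 Å too short, which counts as a hit.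

B: Lengths are one yardstick. What of the bond orders?

A: A word on terms: by bond order is meant the Wiberg bond order in the IAO basis, by charge the IAO charge, at B3LYP-D3(BJ)/def2-SVP. Across the ring the saddle point shows a C2-C1 bond order of 0.45 at the transition state and a C8-C7 bond order of 0.46. Within the two three-carbon fragments it shows a C4-C8 bond order of 1.45 and a C2-C4 bond order of 1.45, and on the nitro side a C7-C9 bond order of 1.40 and a C9-C1 bond order of 1.40.

B: How far along is that?

A: In the calculation, the two forming and breaking bonds have made 50% of their change in bond order on average. As to where the saddle point lies on the path, the blind forecast that the transition state would be central holds: this is a central transition state.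

B: Then the energies. What is the convention?

A: For everything that comes now, the level is ωB97M-V/def2-TZVP//B3LYP-D3(BJ)/def2-SVP in the gas phase and the energies are given in electronic energy, unless something else is named; a barrier is counted from the minimum at the reactant end of the path. The two ends are the same molecule, and the calculation has a reaction energy in electronic energy between the minima at the two ends of the path at ωB97M-V/def2-TZVP//B3LYP-D3(BJ)/def2-SVP in the gas phase that comes to 0.0 kcal/mol.

B: How high is the climb at the level of the geometry?

A: There the computed value is a barrier of 36.0 kcal/mol in electronic energy above the minimum at the reactant end of the path at B3LYP-D3(BJ)/def2-SVP in the gas phase.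

B: Does a surrounding medium touch it?

A: For acetonitrile, going from the gas phase to the SMD (solvation model based on density) continuum model of acetonitrile at B3LYP-D3(BJ)/def2-SVP, in electronic energy, lowers the barrier, counted from the reactant at its lowest located minimum, by 1.6 kcal/mol. For toluene, going from the gas phase to the SMD (solvation model based on density) continuum model of toluene at B3LYP-D3(BJ)/def2-SVP, in electronic energy, moves the barrier, counted from the reactant at its lowest located minimum, by 0.8 kcal/mol, which counts as about the same.

B: And the barrier that the forecast was aimed at?

A: The single-point energy on the same geometries yields a barrier of 41.7 kcal/mol in electronic energy above the minimum at the reactant end of the path at ωB97M-V/def2-TZVP//B3LYP-D3(BJ)/def2-SVP in the gas phase. The blind forecast of 38.0 kcal/mol for the barrier in electronic energy above the minimum at the reactant end of the path at ωB97M-V/def2-TZVP//B3LYP-D3(BJ)/def2-SVP in the gas phase was 3.7 kcal/mol too low.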